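`Fc1cc(F)cc([C@@H:8]2[CH2:3][CH:7]=[N:1]2)c1`

A: Start at C8 of `Fc1cc(F)cc([C@@H:8]2[CH2:3][CH:7]=[N:1]2)c1`. It carries the difluorophenyl ring and one hydrogen, and it is bonded to N1 and C3.

B: And the atoms next to it?

A: C3 is a methylene group with two hydrogens. C7 carries one hydrogen and is joined to N1 by a double bond.

B: So the molecule is a four-membered ring with one nitrogen in it, and a second ring hangs on it as a substituent.

A: Yes. C3-C8 breaks, and the four-membered ring opens. C3-C7 rises to a double bond, N1-C8 rises to a double bond, and C7-N1 drops to a single bond.

B: What does the open chain look like?

A: It runs from C8 through N1 and C7 to C3. Each hydrogen stays on its carbon: C8 keeps one, C7 keeps one, C3 keeps two. The difluorophenyl ring stays on C8, at one end of the bond that breaks, and C3 at the other end carries only hydrogens.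

B: Where is the fork, if these bonds are the same each way?

A: In the name of the product. One path is the E-imine path, `Fc1cc(F)cc([C@@H:8]2[CH2:3][CH:7]=[N:1]2)c1>>Fc1cc(F)cc(/[CH:8]=[N:1]/[CH:7]=[CH2:3])c1`. The other is the Z-imine path, `Fc1cc(F)cc([C@H:8]2[CH2:3][CH:7]=[N:1]2)c1>>Fc1cc(F)cc(/[CH:8]=[N:1]\[CH:7]=[CH2:3])c1`. The two names refer to the double bond N1-C8 of the product. The reactants drawn for the two paths are mirror images, and either enantiomer can take either path.

B: Then the same questions stand for each path. How long is C3-C8 at the transition state, and how high is the barrier?

A: Take the E-imine path. The optimised saddle point has a C3-C8 distance of 2.10 Å at the E-imine transition state.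

B: And the Z-imine path?

A: Its optimised saddle point has a C3-C8 distance of 2.16 Å at the Z-imine transition state.

B: Energies next.

A: For the energies, what follows is electronic energy at ωB97M-V/def2-TZVP on geometries from B3LYP-D3(BJ)/def2-SVP in the gas phase wherever nothing else is named, with each barrier counted from the reactant at its lowest located minimum. In the calculation, from the Z-imine path to the E-imine path the barrier in electronic energy above the reactant at its lowest located minimum at ωB97M-V/def2-TZVP//B3LYP-D3(BJ)/def2-SVP in the gas phase goes down by 8.5 kcal/mol, from 39.2 kcal/mol to 30.7 kcal/mol.

B: Where does that leave the two paths?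

A: The E-imine path is favoured over the Z-imine path, of the paths computed.

B: How do the products stand against the reactant?

A: Computed for each path, the reaction energy in electronic energy between the separate, relaxed molecules of the two sides at ωB97M-V/def2-TZVP//B3LYP-D3(BJ)/def2-SVP in the gas phase on the Z-imine path, -2.1 kcal/mol, is higher than that on the E-imine path, -8.3 kcal/mol.

B: What comes out of the method used for the geometries?

A: The barrier in electronic energy above the reactant at its lowest located minimum at B3LYP-D3(BJ)/def2-SVP in the gas phase on the E-imine path, 26.6 kcal/mol, is lower than that on the Z-imine path, 34.7 kcal/mol.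

B: Now the two transition states side by side.

A: For this comparison, bond orders are Wiberg bond orders in the IAO basis, at B3LYP-D3(BJ)/def2-SVP.

B: How far has C3-C8 changed at each?

A: The share of its change in bond order that C3-C8 has made at the Z-imine transition state, 51%, is larger than that at the E-imine transition state, 44%, and the transition state is central in both paths.

B: And the distances, set next to each other?

A: C3-C8 at the E-imine transition state, 2.10 Å, is shorter than that bond at the Z-imine transition state, 2.16 Å.

B: Does the C3-C8 distance go along with the barrier here?

A: In this pair the lower barrier in electronic energy above the reactant at its lowest located minimum at ωB97M-V/def2-TZVP//B3LYP-D3(BJ)/def2-SVP in the gas phase goes with the shorter C3-C8 distance at the transition state.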